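In `C[C:9](C)=[S+:3][O-:5].FC(F)(F)OC[C:7]#[CH:8]>>C[C:9]1(C)[S:3][O:5][C:7](COC(F)(F)F)=[CH:8]1`, two bonds have to form, C9-C8 and O5-C7, and the drawing shows no bond that breaks outright. In the same step, C9-S3 drops to a single bond and the triple bond C8-C7 drops to a double bond. As drawn, from left to right, this step is a 1,3-dipolar cycloaddition of a sulfine (a thiocarbonyl oxide) to an alkyne. Partner A is `C[C:9](C)=[S+:3][O-:5]`, which bears S3, O5 and C9, and partner B is `[CH:8]#[C:7]COC(F)(F)F`, which bears C7 and C8.

As drawn, S3 carries the positive formal charge and O5 the negative one. C9 bears two methyl groups and C8 bears a hydrogen atom. C7 bears a methylene group, and the trifluoromethyl group stands on the oxygen atom attached to that methylene group. The product holds a five-membered ring in which a sulfur atom and an oxygen atom are joined to each other.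

The drawing leaves several questions open. How far have the new bonds come at the transition state? Does either partner pass electrons to the other? How high is the barrier, and where does the step end?

Start with the geometry. The optimised transition state has lengths of 2.14 Å for C9-C8 and 2.23 Å for O5-C7 at the transition state. For comparison, the product end of the path has a C9-C8 distance of 1.51 Å at the product end of the path and an O5-C7 distance of 1.36 Å.

Distances alone do not give the extent of bonding, and for that the bond orders come in. Here, the bond orders are of Wiberg's kind, in the IAO basis and the charges are IAO charges, at B3LYP-D3(BJ)/def2-SVP. The transition state has a bond order of 0.37 for C9-C8 at the transition state and a bond order of 0.26 for O5-C7. Set against the whole path, C9-C8 has made 37% of its change in bond order, and O5-C7 has made 24% of its change in bond order. Among the bonds already present in the partners, the same structure has a bond order of 1.27 for C9-S3, a bond order of 2.47 for C8-C7 and a bond order of 1.15 for S3-O5.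

Where between reactant and product does this structure lie? The two forming bonds have made 31% of their change in bond order on average, with a synchronicity of 0.78 at the transition state. The transition state is early, and the path has a single stage.

Now the question of electrons. The transition state carries a net charge of -0.01 e on partner A at the transition state and a net charge of 0.01 e on partner B at the transition state. From here on energies enter, and unless the sentence names something else, read every energy as electronic energy at PBE0-D3(BJ)/def2-SVP on geometries from B3LYP-D3(BJ)/def2-SVP in the gas phase and every barrier as measured from the complex of the two partners. The frontier orbitals offer two pairings between the partners, with a gap of 6.4 eV from the HOMO of partner A to the LUMO of partner B at B3LYP-D3(BJ)/def2-SVP and a gap of 6.2 eV from the HOMO of partner B to the LUMO of partner A at B3LYP-D3(BJ)/def2-SVP.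

What does it cost to reach the transition state? The calculation gives a barrier that comes to 17.5 kcal/mol in electronic energy above the complex of the two partners at PBE0-D3(BJ)/def2-SVP//B3LYP-D3(BJ)/def2-SVP in the gas phase. And once the ring has closed, the step ends with a reaction energy of -61.5 kcal/mol in electronic energy between the minima at the two ends of the path at PBE0-D3(BJ)/def2-SVP//B3LYP-D3(BJ)/def2-SVP in the gas phase. Oxidised sulfur needs a larger basis than def2-SVP. On the same geometries the more reliable ωB97M-V/def2-TZVP gives this step a barrier of 26.1 kcal/mol and a reaction energy of -45.1 kcal/mol.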